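In `CC[C:7](=[O:5])/[C:9](C(F)(F)F)=[C:6](/C)[O:4][SiH:3](C)C>>CC/[C:7]([O:5][SiH:3](C)C)=[C:9](\C(F)(F)F)[C:6](C)=[O:4]`, where O5-Si3 forms and O4-Si3 breaks, what are the two molecules, and what does the barrier come to?

The step drawn here, read from left to right, is a 1,5-shift of a silyl group between the two oxygens of a silyl enol ether of a 1,3-dicarbonyl compound.

Let us take the left-hand molecule atom by atom. Its carbon chain runs C7, C9, C6. C7 is a ketone carbon: it carries O5 by a double bond, an ethyl group, and a single bond to C9. C9 is the middle carbon of the chain: it bears the trifluoromethyl group and is joined to C6 by a double bond. C6 bears a methyl group and O4, and O4 in turn carries Si3. Si3 has four neighbours: O4, one hydrogen and two methyl groups. The molecule therefore has one oxygen bound to carbon alone, O5, and one oxygen bound to both carbon and silicon, O4, with three carbons between them. The two ends of the chain carry different groups, ethyl on C7 and methyl on C6, so the two oxygens are different and the two sides of the arrow are different molecules, isomers with the same atoms.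

Si3 is the one atom that changes partners: O4-Si3 breaks and O5-Si3 forms, and Si3 is bonded to exactly one oxygen on each side of the arrow. The carbon skeleton keeps its connections, and four bonds along the chain change order. O5-C7 drops to a single bond. C7-C9 rises to a double bond. C9-C6 drops to a single bond. C6-O4 rises to a double bond. The ethyl, methyl and trifluoromethyl groups stay on their carbons, and the hydrogen and both methyl groups stay on Si3.

The product is a silyl enol ether as well, now with Si3 on O5 and the enol double bond at C7-C9, and with a methyl ketone at C6.

B3LYP-D3(BJ)/def2-SVP for energies, geometries and harmonic frequencies alike, an ideal gas at 298.15 K and 1 atm; in this class one molecule passes through the saddle point, and barriers count from the reactant at its lowest located minimum. The Gibbs free energy of activation is the electronic barrier plus the changes in zero-point energy and thermal enthalpy, plus the entropy term, which is minus the temperature times the change in entropy. In electronic energy 5.4 kcal/mol, in free energy 6.5 kcal/mol: this reaction's correction comes to +1.1 kcal/mol. By itself the entropy term is +1.8 kcal/mol: on one molecule's way to the saddle point, translation and nearly all rotation stay as they were. Over 106 counted reactions of the class: a median of +1.2 kcal/mol, +0.4 kcal/mol to +2.2 kcal/mol for four in five; here it lies inside that range. For a further reaction of the class: its electronic barrier plus 1.2 kcal/mol, margin 1.0 kcal/mol: enough in at least four of five counted reactions. For this reaction the sum is 6.6 kcal/mol, the computed barrier 6.5 kcal/mol: a gap of 0.1 kcal/mol, inside the margin.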